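Exam question: which bonds are made and broken in the step `COC(=O)[C:1]([C:6](C1OCCO1)=[CH2:8])=[N+:9]=[N-:2]>>COC(=O)[C:1]1=[C:6](C2OCCO2)[CH2:8][N:2]=[N:9]1`, and how high is its barrier?

The step drawn here, read from left to right, is a 1,5-electrocyclisation of a vinyldiazo compound to a 3H-pyrazole.

C8-N2 is the one bond that has to be made, and as drawn none has to be broken outright. C8-C6 and C1-N9 drop to single bonds, and C6-C1 rises to a double bond. The reactant `[CH2:8]=[C:6]([C:1](=[N+:9]=[N-:2])C(=O)OC)C1OCCO1` carries the diazo group on C1, with N9 as its inner nitrogen, formally positive, and N2 as its terminal nitrogen, formally negative. C1 also bears the methyl ester group and is bonded to C6. C6 bears a dioxolane ring, attached through the carbon between the ring's two oxygens. C8 is the methylene end of the alkene and bears two hydrogens. New in the product `COC(=O)[C:1]1=[C:6](C2OCCO2)[CH2:8][N:2]=[N:9]1` is a five-membered ring of C1, C6, C8, N2 and N9. Neither nitrogen in it carries a formal charge, and C8 is now a saturated carbon bonded to N2.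

One level throughout, B3LYP-D3(BJ)/def2-SVP, gas phase, geometries and harmonic frequencies included; in this class one molecule passes through the saddle point; each barrier is taken from the reactant at its lowest located minimum.

To the electronic barrier is added the change in zero-point energy, the energy that a molecule's vibrations keep even at absolute zero.

-1.2 kcal/mol: that is the correction of this step, whose barrier is 31.7 kcal/mol in electronic energy and 30.5 kcal/mol with zero-point energy.

74 steps counted for the class: a median correction of -1.0 kcal/mol, four in five between -1.2 kcal/mol and -0.8 kcal/mol; this step's correction lies at the lower end of that range.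

An estimate for a further step of the class: its electronic barrier with 1.0 kcal/mol taken off, give or take 0.2 kcal/mol; at least four counted steps in five bear that out.

Checked on this step itself: 30.7 kcal/mol from the rule, 30.5 kcal/mol from the calculation, a distance of 0.2 kcal/mol, inside the margin.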